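I begin where the forecaster began: with the structures, the changing bonds, the level, the medium and the question. No number of the calculation was in its view. I have the same drawing in front of me, so I read that first. The reaction as drawn is `C[C:1](=[O:9])[CH:6]=[C:2]=[O:7].CCC[CH:3]=[O:10]>>CCC[C@H:3]1[O:9][C:1](C)=[CH:6][C:2](=[O:7])[O:10]1`.

The step drawn here, read from left to right, is a [4+2] cycloaddition of an alpha-oxoketene with a carbonyl compound to a 1,3-dioxin-4-one. Partner A is `C[C:1](=[O:9])[CH:6]=[C:2]=[O:7]`, which bears C1, C2, C6, O7 and O9, and partner B is `CCC[CH:3]=[O:10]`, which bears C3 and O10.

I go through partner A atom by atom. C1 carries a methyl group and the ketone oxygen O9. C6 carries one hydrogen and links C1 to C2. C2 carries O7. Now partner B. C3 carries a propyl group and one hydrogen, and it is doubly bound to O10. Two bonds form: O9-C3 and C2-O10. C1-C6 rises to a double bond. O9-C1 drops to a single bond. C6-C2 drops to a single bond. C3-O10 drops to a single bond. The product is a six-membered ring. In the drawing, C3 ends up bound to both O9 and O10, and C2 keeps O7 as a carbonyl oxygen. That settles the connectivity.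

Now the forecaster's line of thought. The forecaster pictured one concerted event closing the ring. It reasoned that C2 would be strongly electrophilic. It reasoned that the lone pair of O10 should lead the attack on C2. The forecaster expected C2-O10 to be well shortened at the transition state. It thought that O9 would be a weak nucleophile. The forecaster argued that C3 would become electrophilic enough for O9 only once O10 had begun to donate into C2. It expected O9-C3 to remain long. It reasoned that one new bond would be well under way and the other barely begun. The forecaster concluded that the transition state would be early. It expected a modest electronic barrier for this attack. The forecaster reasoned that forming one molecule from two would cost considerable entropy, so the free energy barrier should sit above the electronic one.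

I turn to the calculation and take the energies. Energies are given in free energy (low modes after Grimme, 1 atm) at ωB97M-V/def2-TZVP//B3LYP-D3(BJ)/def2-SVP in the gas phase, unless something else is named, and a barrier is counted from the separated molecules. Where does the step end? The calculation arrives at a reaction energy of -11.7 kcal/mol in free energy (low modes after Grimme, 1 atm) between the separate, relaxed molecules of the two sides at ωB97M-V/def2-TZVP//B3LYP-D3(BJ)/def2-SVP in the gas phase. How high is the climb? On the geometries optimised at B3LYP-D3(BJ)/def2-SVP, the saddle point's and those of the minima on both sides, the barrier in free energy (low modes after Grimme, 1 atm) above the separated molecules in the gas phase comes to 12.7 kcal/mol at B3LYP-D3(BJ)/def2-SVP, 18.0 kcal/mol at B3LYP/6-31G(d), 18.3 kcal/mol at M06-2X/6-311+G(d,p), 18.6 kcal/mol at ωB97X-D/6-311+G(d,p) and 17.6 kcal/mol at ωB97M-V/def2-TZVP. The blind forecast of 26.0 kcal/mol for the barrier in free energy (low modes after Grimme, 1 atm) above the separated molecules at ωB97M-V/def2-TZVP//B3LYP-D3(BJ)/def2-SVP in the gas phase was 8.4 kcal/mol too high.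

What do the partners pay at the top? Partner A carries an electronic distortion energy of partner A of 11.0 kcal/mol at B3LYP-D3(BJ)/def2-SVP in the gas phase. Partner B carries an electronic distortion energy of partner B of 2.2 kcal/mol at B3LYP-D3(BJ)/def2-SVP in the gas phase. Next comes an electronic interaction energy of -15.2 kcal/mol between the two distorted partners at the transition state at B3LYP-D3(BJ)/def2-SVP in the gas phase. I check the orbitals as well. The gap from the HOMO of partner A to the LUMO of partner B at B3LYP-D3(BJ)/def2-SVP, 6.3 eV, is larger than the gap from the HOMO of partner B to the LUMO of partner A at B3LYP-D3(BJ)/def2-SVP, 5.3 eV.

Now the geometry of the saddle point, one new bond at a time. The optimised structure has an O9-C3 distance of 2.31 Å at the transition state. The forecast of 2.40 Å for O9-C3 was 0.09 Å too long, which counts as a hit. On to the bond at C2, where I find a C2-O10 distance of 2.12 Å. The forecast of 1.90 Å for C2-O10 was 0.22 Å too short. The path ends with an O9-C3 distance of 1.43 Å at the product end of the path and a C2-O10 distance of 1.38 Å.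

That leaves the look of the transition state. By bond order is meant the Wiberg bond order in the IAO basis, by charge the IAO charge, at B3LYP-D3(BJ)/def2-SVP. How far have the bonds come? The saddle point has an O9-C3 bond order of 0.11 at the transition state and a C2-O10 bond order of 0.19. Within partner A the calculation finds a C1-C6 bond order of 1.15, an O9-C1 bond order of 1.69 and a C6-C2 bond order of 1.50. The same point has a C3-O10 bond order of 1.75 and a C2-O7 bond order of 2.05. On average the two forming bonds stand at 15% of their change in bond order. The blind forecast that the transition state would be early holds: the saddle point is early.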